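Reaction as drawn, written down for later me, with the groups on the reacting atoms to be read off it: `Clc1cccc([N:2]=[N+:8]=[N-:3])c1.C[C:7](C)=[CH2:1]>>C[C:7]1(C)[N:3]=[N:8][N:2](c2cccc(Cl)c2)[CH2:1]1`.

As drawn, from left to right, this step is a 1,3-dipolar cycloaddition of an azide to an alkene.

On the azide, the aryl group sits directly on N2: a benzene ring with a chlorine meta to the carbon that carries the azide chain. The chain runs N2, N8, N3. N8 in the middle has the formal plus charge, and N3 at the end has the formal minus charge and no substituent. The partner is isobutene. Its double bond C1-C7 has two unlike ends: C1 is a methylene end with two hydrogens, and C7 has two methyl groups and no hydrogen.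

Now the pairing, as drawn. N2, the nitrogen with the aryl group, ends up on the methylene end: N2-C1 is a new bond. N3, the bare end of the chain, ends up on the carbon with the two methyl groups: N3-C7 is a new bond. So two bonds form, each between an end of the azide chain and an end of the alkene. N2-N8 drops to a single bond, and C1-C7 drops to a single bond. N3-N8 is drawn double on both sides of the arrow. The formal charges on N8 and N3 are gone from the drawing of the product, which is neutral at every atom. The product is one molecule with a new ring through N2, N8, N3, C7 and C1, in which N2 keeps its aryl group, C7 its two methyl groups and C1 its two hydrogens.

Both barriers count from the separated molecules, at B3LYP-D3(BJ)/def2-SVP in the gas phase, with geometries and harmonic frequencies of that level; in this class two molecules meet at the saddle point. Vibrations keep half a quantum each even at absolute zero: the zero-point energy; its change on the way to the saddle point goes into the barrier. A correction of +1.0 kcal/mol leads from 14.8 kcal/mol in electronic energy to 15.8 kcal/mol with zero-point energy. Over 470 counted reactions of the class: a median of +1.1 kcal/mol, +0.9 kcal/mol to +1.4 kcal/mol for four in five. Among these reactions a correction of +1.1 kcal/mol brought the electronic barrier to the one with zero-point energy, within a margin of 0.3 kcal/mol, in at least four cases in five. For this reaction the sum is 15.9 kcal/mol, the computed barrier 15.8 kcal/mol: a gap of 0.1 kcal/mol, inside the margin.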